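Student: Which bonds have to be made and broken in `C[Si](C)(C)CC[c:5]1[n:2][n:6][n:4](C)[n:1]1>>C[Si](C)(C)CC[C:5]#[N+:1][N-:4]C.[N:6]#[N:2]`?

Tutor: The two bonds to break are C5-N2 and N4-N6. As drawn, from left to right, this step is a loss of dinitrogen from a 2-substituted tetrazole to a nitrile imine.

Take the left side of the arrow. The reactant is a tetrazole, a five-membered ring of four nitrogen atoms and one carbon atom. Within the ring, C5 is bonded to N1 and N2, N6 links N2 to N4, and N4 is also bonded to N1. N4 carries a methyl group. C5 carries a chain of two methylene groups that ends in a silicon atom bearing three methyl groups.

The right side of the arrow has two molecules. One is dinitrogen, made up of N2 and N6. The other is the nitrile imine, in which C5 is bonded to N1 and N1 to N4. N1 carries a formal positive charge, and N4 carries a formal negative charge.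

No two atoms that are apart in the reactant are joined in the products. C5-N1 and N6-N2 are both bonds of the ring on the left, and each is drawn as a triple bond on the right.

The comparison is of electronic energies in the gas phase; each reaction energy is taken between the separate, relaxed molecules of the two sides; the geometries come from B3LYP-D3(BJ)/def2-SVP and stay the same at both levels.

At B3LYP-D3(BJ)/def2-SVP this step's reaction energy is 29.5 kcal/mol; at B3LYP-D3(BJ)/def2-TZVP it is 21.8 kcal/mol: the reaction energy shifts by -7.7 kcal/mol.

For this class (274 counted steps), the median shift is -7.1 kcal/mol, with eight of ten between -7.6 kcal/mol and -6.4 kcal/mol; this step is among those counted and lies under that span.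

On a further step of the class, the estimate of the reaction energy at B3LYP-D3(BJ)/def2-TZVP is the value at B3LYP-D3(BJ)/def2-SVP less 7.1 kcal/mol, give or take 0.7 kcal/mol (how far that span reaches from its median); the margin is on the shift between the two levels alone, not on how accurate either level is.

This step by the rule: 29.5 kcal/mol less 7.1 kcal/mol comes to 22.4 kcal/mol; the calculation at B3LYP-D3(BJ)/def2-TZVP has 21.8 kcal/mol, a gap of 0.6 kcal/mol, inside the margin; a step beyond the span's end nearer the median can still lie inside the margin, which is the span's longer side.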